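The forecaster could see the drawn structures, the bonds that change and the question asked; it could see no number of the calculation. The reactant is `C=[CH:6][C:5](C)(C)[O:9][OH:7]`, a hydroperoxide whose carbon C5 carries two methyl groups, a vinyl group through C6, and the oxygen O9. O9 is bonded to O7, and O7 bears H7. The products are `C[C:5](C)=[O+:9][O-:7]` and `C=[CH2:6]`. Between these pictures C6-H7 forms, O7-H7 breaks and C5-C6 breaks, while the bond from O9 to O7 stays in place. As drawn, C5-O9 rises to a double bond.

The forecaster reasoned that the two methyl groups on C5 would help by supporting positive character at that carbon. It thought also that they would weaken the bond from C5 to the vinyl carbon. Against that, the forecaster judged the oxygen-bearing product to be a high-energy species with separated charges, and it thought that the gain from making ethylene would only partly pay for it. From this cost the forecaster concluded that the transition state should be late. It expected the carbon-carbon bond to be largely broken there and the new bond from carbon to hydrogen to be substantially made, though stretched beyond a normal bond of its kind. For the barrier it expected a high value for a closed-shell reaction of one molecule.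

The RGD1 data set gives the saddle point and the energies: electronic energies at B3LYP-D3/TZVP in the gas phase, each side as the set optimised it, each molecule on its own. Ours, on the set's geometries, are the bond orders (Wiberg, IAO basis) and the IAO charges, at B3LYP-D3(BJ)/def2-SVP. The set assigned the saddle point to this reaction with a trained classifier, and it reports no path followed from it at a DFT level.

At the saddle point the reacting atoms H7, O7, O9, C5 and C6 form a ring of five atoms. The hydrogen comes up for inspection at once, and the optimised structure has C6-H7 at 1.19 Å at the transition state. The forecast of 1.38 Å for C6-H7 is 0.19 Å longer than the calculated value. Its old partner stands further off, with O7-H7 at 1.54 Å. The carbon skeleton is the next thing to look at, and there the geometry shows C5-C6 at 1.94 Å. On that distance, the forecast of 2.12 Å for C5-C6 is 0.18 Å longer than the calculated value.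

The bond orders tell how much of each bond is left or made. The hydrogen is shared between a C6-H7 bond order of 0.66 and an O7-H7 bond order of 0.25. The skeleton keeps a C5-C6 bond order of 0.49, and beside it stands a C5-O9 bond order of 1.17. Put as shares of the whole change, C6-H7 has made 69% of its change in bond order, and O7-H7 has made 71% of its change in bond order. For the carbon-carbon bond, C5-C6 has made 50% of its change in bond order. On average the three forming and breaking bonds stand at 63% of their change in bond order. As to where the saddle point stands between the two sides, the blind forecast that the transition state would be late holds: the saddle point is late.

Now the energies. The fragmentation comes with a 36.5 kcal/mol reaction energy. For the back reaction there is a reverse barrier above the separate products that comes to 20.1 kcal/mol. In the forward direction the calculation gives a 56.6 kcal/mol barrier above the reactant. Here the blind forecast of 38.0 kcal/mol for the barrier lies 18.6 kcal/mol under the calculated value.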